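A fluorine atom, a phenyl group and a methyl group stand on or next to the reacting atoms of `C[C:7]1=[C:2](c2ccccc2)[C@@:9]2(F)[C:4](=O)[O:1][C@@H:10]1[CH:3]=[CH:8]2>>O=[C:4]=[O:1].C[c:7]1[cH:10][cH:3][cH:8][c:9](F)[c:2]1-c1ccccc1`. As drawn, from left to right, this step is a retro-Diels-Alder loss of carbon dioxide from the bicyclic adduct of a 2-pyrone and an alkyne. The reactant `C[C:7]1=[C:2](c2ccccc2)[C@:9]2(F)[CH:8]=[CH:3][C@H:10]1[O:1][C:4]2=O` has two bridgehead carbons, C9 and C10, linked by three bridges of two atoms each. One bridge is the ester unit, in which C4 carries the carbonyl oxygen and is single-bonded to O1. The other two bridges are drawn as carbon-carbon double bonds, C2-C7 and C8-C3. C9 bears the fluorine atom and is bonded to the carbonyl carbon C4. C10 bears one hydrogen and is bonded to the ester oxygen O1. The phenyl group stands on C2, next to C9, and the methyl group stands on C7, next to C10. C3 and C8 carry one hydrogen each. Two bonds break, C9-C4 and C10-O1, and each of them joins a bridgehead to the ester bridge. O1-C4 rises to a double bond. C4, O1 and the carbonyl oxygen leave as carbon dioxide, `O=C=O`. The six carbons C2, C7, C10, C3, C8 and C9 form a six-membered ring in the reactant, and in `Cc1cccc(F)c1-c1ccccc1` they form a benzene ring. On that benzene ring, the carbon with the phenyl group lies between the carbon with the fluorine atom and the carbon with the methyl group. Every barrier is taken from the reactant at its lowest located minimum; the level is B3LYP-D3(BJ)/def2-SVP throughout, and the kind of energy is electronic; the geometries are those optimised in the gas phase, and a solvent model enters by single-point energies on them. This step has a barrier of 15.1 kcal/mol in the gas phase and one of 13.4 kcal/mol in a conductor-like polarizable continuum model of acetonitrile; that makes a shift of -1.7 kcal/mol. Across the 367 steps counted in this class, the shift of the barrier has -1.0 kcal/mol as its median and -1.8 kcal/mol to -0.2 kcal/mol as the span of eight in ten; this step is one of the counted; it lies within that span. If a further step of this class is in question, the barrier in the conductor-like model of acetonitrile is estimated as the one in the gas phase less 1.0 kcal/mol, plus or minus 0.8 kcal/mol, the farthest that the span runs from its median; such a margin leaves the continuum model's own error aside; with 0.8 kcal/mol of margin on 1.0 kcal/mol, eight cases of ten share the sign of the shift, while its size runs from -1.8 kcal/mol to -0.2 kcal/mol. Carried out on this step, the rule gives 15.1 kcal/mol less 1.0 kcal/mol, that is 14.1 kcal/mol; in the conductor-like model of acetonitrile the calculation finds 13.4 kcal/mol, a distance of 0.7 kcal/mol, inside the margin; with nothing taken off the gap would be 1.7 kcal/mol.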